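Begin with what sits on the reacting atoms in `[Cl:9][C:7][Cl:2].CC(C)(c1cccc(Cl)c1)[C:5]#[CH:1]>>CC(C)(c1cccc(Cl)c1)[C:5]1=[CH:1][C@:7]1([Cl:9])[Cl:2]`. C7 carries Cl9 and Cl2 and nothing else. C1 is the terminal carbon of the triple bond and bears one hydrogen. C5, at the other end of that triple bond, is joined to a quaternary carbon, and that carbon bears two methyl groups and an aryl ring with one chlorine on it. As drawn, from left to right, this step is an addition of a singlet carbene to an alkyne (a cyclopropene forms). The drawn product holds a three-membered ring. Two bonds form, C7-C1 and C7-C5, and the triple bond C1-C5 drops to a double bond.

What would you expect from these structures alone? The forecaster expected one transition state and one stage, with no intermediate. The forecaster reasoned that the quaternary carbon would push the carbene away from C5. It reasoned that the alkyl substituent would place the larger coefficient of the filled pi orbital on C1. The forecaster concluded that the carbene would attack C1 first, so C7-C1 should change before C7-C5. The forecaster expected a low barrier from so reactive a carbene, and it reasoned that the tighter pi bond of an alkyne would raise that barrier somewhat. With a low barrier and an exothermic addition, the transition state should lie early.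

Now follow the path from the reactant end, and settle two conventions on the way. Barriers are counted from the complex of the two partners; unless something else is named they are given in electronic energy, in the gas phase, at B3LYP-D3(BJ)/def2-SVP. Bond orders are Wiberg bond orders in the IAO basis.

Keep your eye on C7-C1 and C7-C5. 1% into the stretch of the path in which the bonds change, the electronic energy at B3LYP-D3(BJ)/def2-SVP in the gas phase stands at 1.5 kcal/mol above the complex of the two partners; C7-C1 is 2.93 Å long (bond order 0.07), C7-C5 is 2.67 Å long (0.06).

Where does the transition state lie? The transition state lies at 34% of the stretch of the path in which the bonds change.

Take the same two bonds at that point. 34% into the stretch of the path in which the bonds change, the electronic energy at B3LYP-D3(BJ)/def2-SVP in the gas phase stands at 3.4 kcal/mol above the complex of the two partners; C7-C1 is 2.61 Å long (bond order 0.26), C7-C5 is 2.16 Å long (0.27).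

Do C7-C1 and C7-C5 change together or one after the other? The blind forecast that C7-C1 would change before C7-C5 along the path stays open: the calculation does not settle it. C7-C1 reaches half of its change at 52% of the stretch of the path in which the bonds change, and C7-C5 reaches half of its change at 47% of that stretch.

How high is the climb? The calculation gives a barrier in electronic energy above the complex of the two partners at ωB97M-V/def2-TZVP//B3LYP-D3(BJ)/def2-SVP in the gas phase that comes to 6.9 kcal/mol. The path itself carries a barrier in electronic energy above the complex of the two partners at B3LYP-D3(BJ)/def2-SVP in the gas phase that comes to 3.4 kcal/mol. The blind forecast of 9.0 kcal/mol for the barrier in electronic energy above the complex of the two partners at B3LYP-D3(BJ)/def2-SVP in the gas phase came out 5.6 kcal/mol too high.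

Now the place of the saddle point on the way. The blind forecast that the transition state would be early holds: judged by how far the bond changes have come at the transition state, 25% on average (under 40% early, over 60% late), the transition state is early; the per cent of the stretch says where it lies on the way, which is another measure.

And the shape of the whole path? The blind forecast that the path would run in one stage holds: the path runs in one stage.

The point at 34% of the stretch of the path in which the bonds change is not the path's end: its energy stands 70.8 kcal/mol above the minimum at the product end of the path. The step as a whole has a reaction energy of -67.4 kcal/mol in electronic energy between the minima at the two ends of the path at B3LYP-D3(BJ)/def2-SVP in the gas phase.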